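In `[CH2:8]=[CH:3][CH:6]=[CH2:4].FC[CH:5]=[O:2]>>FC[C@@H:5]1[CH2:8][CH:3]=[CH:6][CH2:4][O:2]1` two bonds have to be made, C8-C5 and C4-O2, and with them a ring of six atoms closes. C5-O2 drops to a single bond, C8-C3 and C6-C4 drop to single bonds, and C3-C6 rises to a double bond. Now the one change: the diene `[CH2:8]=[CH:3][CH:6]=[CH2:4]` is replaced by `[CH2:8]=[CH:3]/[CH:6]=[CH:4]/OC`, with a methoxy group in place of a hydrogen on C4, while the partner `[O:2]=[CH:5]CF` stays as it is. The group therefore sits directly on a reacting atom, one that gains a bond to O2.

What has to be known? How high is the barrier in each member? What happens at each of the new bonds? Any energy needs its terms fixed: the level is ωB97M-V/def2-TZVP//B3LYP-D3(BJ)/def2-SVP in the gas phase, the energies are given in electronic energy and a barrier is counted from the separated molecules, unless something else is named. Each member's transition state is the exo one; the endo paths are not compared here. For the height, the calculation is plain: from the hydrogen member to the methoxy member the barrier in electronic energy above the separated molecules at ωB97M-V/def2-TZVP//B3LYP-D3(BJ)/def2-SVP in the gas phase goes down by 6.6 kcal/mol, from 24.0 kcal/mol to 17.4 kcal/mol.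

A barrier alone leaves the saddle point unseen, and for its bonds and atoms the terms need fixing too: by bond order is meant the Wiberg bond order in the IAO basis, by charge the IAO charge, at B3LYP-D3(BJ)/def2-SVP. The group stands on C4. The bond to ask about next is C4-O2, beside C8-C5. Which of the two has come further in the methoxy member? C8-C5 is further along than C4-O2 at the transition state of the methoxy member. How evenly do the two bonds change in each member? By the calculation, the synchronicity at the transition state of the methoxy member, 0.65, is smaller than that at the transition state of the hydrogen member, 0.86. What of the overall progress of the bonds, and of the carbon ends of C8-C5? The two members are about the same in the mean share of their change in bond order that the two forming bonds have made, the charge on C8 and the charge on C5, all at the transition state.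

That leaves the atoms of C4-O2. What charge does C4, the carrier of the group, hold? In the computed structures, the charge on C4 at the transition state of the methoxy member, 0.20 e, is more positive than that at the transition state of the hydrogen member, -0.13 e.

Where does the step end? In the computed energies, the reaction energy in electronic energy between the separate, relaxed molecules of the two sides at ωB97M-V/def2-TZVP//B3LYP-D3(BJ)/def2-SVP in the gas phase for the hydrogen member, -29.8 kcal/mol, is higher than that for the methoxy member, -33.8 kcal/mol. A sceptic also asks how far the effect on the barrier hangs on the method, and the calculation has a second answer: the barrier in electronic energy above the separated molecules at B3LYP-D3(BJ)/def2-SVP in the gas phase for the methoxy member, 12.1 kcal/mol, is lower than that for the hydrogen member, 18.1 kcal/mol.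

One atom remains, the oxygen O2. What charge does it carry? In the computed structures, the charge on O2 at the transition state of the methoxy member, -0.51 e, is more negative than that at the transition state of the hydrogen member, -0.45 e. Does the charge on O2 go along with the barrier in this pair?

In this pair the lower barrier in electronic energy above the separated molecules at ωB97M-V/def2-TZVP//B3LYP-D3(BJ)/def2-SVP in the gas phase goes with the more negative charge on O2 at the transition state.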